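Read from the structures, the case is `CC(=O)[N-:7]/[N+:8](C)=[N:3]/C.CS[C:2]#[C:6]C>>CS[C:2]1=[C:6](C)[N:3](C)[N:8](C)[N:7]1C(C)=O`. The three-nitrogen partner, `C/[N:3]=[N+:8](\C)[N-:7]C(C)=O`, is an open chain of N7, N8 and N3. N7, at one end, carries the acetyl group and a formal negative charge. N8, in the middle, carries a methyl group and a formal positive charge, and as drawn it is joined to N3 by a double bond. N3, at the other end, carries the second methyl group. The other partner, `C[C:6]#[C:2]SC`, is an internal alkyne: C2 carries the methylthio group through its sulfur atom, and C6 carries a methyl group. Neither alkyne carbon bears a hydrogen.

The product, `CS[C:2]1=[C:6](C)[N:3](C)[N:8](C)[N:7]1C(C)=O`, tells which atoms have to meet. N3 is bonded to C6 there, and N7 is bonded to C2. The two ends of the nitrogen chain thus take up the two alkyne carbons, and two bonds must form: N3-C6 and N7-C2. The ring of the product has five atoms, namely C2, C6, N3, N8 and N7. N3-N8 drops to a single bond. C2-C6 drops to a double bond. The formal charges on N7 and N8 are gone in the product, where each of the three nitrogen atoms has three single bonds. The acetyl group now stands on a ring nitrogen next to the carbon with the methylthio group, and the methyl group of C6 stands next to the methyl group of N3. No hydrogen moves and no atom leaves, so the product holds every atom of the two partners.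

Energies are electronic, at B3LYP-D3(BJ)/def2-SVP; the barrier is counted from the complex of the two partners; each number in a solvent rests on single points at the gas-phase geometries and is set against the gas phase; 0.5 kcal/mol or less counts as about the same. The calculation finds a barrier of 20.2 kcal/mol in the gas phase for this step. With the conductor-like model, acetonitrile leaves the barrier unchanged to the tenth of a kcal/mol; toluene raises it by 0.1 kcal/mol: both count as about the same as in the gas phase. With SMD, acetonitrile lowers the barrier by 0.3 kcal/mol; toluene lowers it by 0.2 kcal/mol: both count as about the same as in the gas phase. For each solvent the two continuum models, the conductor-like one and SMD, give barriers within 0.5 kcal/mol of each other. By charge is meant the IAO charge. The labelled atoms are, as drawn, N3, N7 and N8 of the nitrogen chain and the alkyne carbons C2 and C6, and at them N3-C6 and N7-C2 form, N3-N8 drops to a single bond and C2-C6 drops to a double bond. The labelled atoms bear 0.25 e less charge, whatever its sign, at the transition state than at the reactant end of the path. Take 100 steps computed alike whose labelled atoms bear over 0.10 e less charge, signs aside, at the transition state: acetonitrile in the conductor-like model lowers the barrier in 31 of them, leaves it about the same in 35 and raises it in 34; this step is among the 35 with about the same barrier; in SMD acetonitrile leaves this step's barrier about the same.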